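Which bonds change in the step `[CH2:1]=[NH+:8][CH2-:7].CCO[CH:5]=[C:9](C)C>>CCO[C@@H:5]1[CH2:1][NH:8][CH2:7][C:9]1(C)C`, and what barrier does it have?

The bonds change in a ring of five reacting atoms at the saddle point, C1, N8, C7, C9 and C5, and its shape is endo, with ethoxy as the reference group. The step drawn here, read from left to right, is a 1,3-dipolar cycloaddition of an azomethine ylide to an alkene.

The ylide `[CH2:1]=[NH+:8][CH2-:7]` is a chain of three heavy atoms. C1 is a methylene end joined by a double bond to N8, which bears one hydrogen and a positive formal charge. C7 is the other methylene end, joined to N8 by a single bond and bearing a negative formal charge. The alkene `CCO[CH:5]=[C:9](C)C` has a double bond C5-C9. C5 bears the ethoxy group and one hydrogen, and C9 bears two methyl groups.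

Two bonds form: C1-C5 and C7-C9. C1-N8 drops to a single bond, and C5-C9 drops to a single bond. The product `CCO[C@@H:5]1[CH2:1][NH:8][CH2:7][C:9]1(C)C` is a saturated ring of five atoms with no formal charges. Its nitrogen N8 is neutral and keeps its hydrogen, and C5 is a stereocentre.

One level throughout, B3LYP-D3(BJ)/def2-SVP, gas phase, geometries and harmonic frequencies included; in this class two molecules meet at the saddle point; each barrier is taken from the separated molecules. Vibrations keep half a quantum each even at absolute zero: the zero-point energy; its change on the way to the saddle point goes into the barrier. This step's barrier: 2.5 kcal/mol in electronic energy, 4.3 kcal/mol with zero-point energy; the correction is +1.8 kcal/mol. 170 steps counted for the class: a median correction of +1.5 kcal/mol, four in five between +1.1 kcal/mol and +1.9 kcal/mol; this step's correction lies inside that range. An estimate for a further step of the class: its electronic barrier and 1.5 kcal/mol on top, give or take 0.4 kcal/mol; at least four counted steps in five bear that out. On this step the rule predicts 4.0 kcal/mol, the calculation finds 4.3 kcal/mol, 0.3 kcal/mol away, inside the margin.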